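`C[C@@H:2](C=O)[O:8][CH2:1][CH3:5]`

Let us run this step from its bonds. C5-H2 forms, C5-C1 breaks and C2-H2 breaks. You see all of it in `C[C@@H:2](C=O)[O:8][CH2:1][CH3:5]>>[CH4:5].C[C:2](=C[O-])[O+:8]=[CH2:1]`.

Look at the reactant, `C[C@@H:2](C=O)[O:8][CH2:1][CH3:5]`. C2 carries a methyl group, the aldehyde group, the hydrogen H2 and the ether oxygen O8. O8 is joined to the methylene carbon C1, and C1 holds the terminal methyl carbon C5. What leaves? C5 takes H2 along and departs as methane, `C`. What stays? The fragment `C[C:2](=C[O-])[O+:8]=[CH2:1]`, drawn with a positive formal charge on O8 and a negative one on the former aldehyde oxygen. In that drawing C1-O8 rises to a double bond, as does the bond from C2 to the former aldehyde carbon, and the aldehyde C=O drops to a single bond.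

How do the reacting atoms meet at the saddle point? They form a ring of five atoms there: C2, H2, C5, C1 and O8. You can trace it yourself along the labels.

Now to the energies. The saddle point and the minima on both sides of it were optimised at B3LYP-D3(BJ)/def2-SVP, and the other levels are single points on those geometries. You need a convention to read what comes next: what follows is electronic energy at B3LYP-D3(BJ)/def2-SVP in the gas phase wherever nothing else is named, with each barrier counted from the minimum at the reactant end of the path.

Three questions are open. How high is the barrier at the level of the geometries? What does the same functional give when its dispersion term is left out? And what does the second functional with its own basis set give?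

Take the barriers all at once, functional after functional. The calculation finds that on the geometries optimised at B3LYP-D3(BJ)/def2-SVP, the saddle point's and those of the minima on both sides, the barrier in electronic energy above the minimum at the reactant end of the path in the gas phase comes to 83.6 kcal/mol at B3LYP/def2-SVP, 91.3 kcal/mol at ωB97M-V/def2-TZVP and 82.7 kcal/mol at B3LYP-D3(BJ)/def2-SVP.

What about the reaction energies? At the level of the geometries the calculation gives a reaction energy of 52.8 kcal/mol in electronic energy between the minima at the two ends of the path at B3LYP-D3(BJ)/def2-SVP in the gas phase. With the dispersion term left out it gives a reaction energy of 51.9 kcal/mol in electronic energy between the minima at the two ends of the path at B3LYP/def2-SVP//B3LYP-D3(BJ)/def2-SVP in the gas phase. The second functional gives a reaction energy of 65.2 kcal/mol in electronic energy between the minima at the two ends of the path at ωB97M-V/def2-TZVP//B3LYP-D3(BJ)/def2-SVP in the gas phase.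

Now the shifts of the barrier against the level of the geometries, in the same order. For the dispersion term the calculation says that at B3LYP-D3(BJ)/def2-SVP, in electronic energy, the D3(BJ) dispersion term moves the barrier, counted from the minimum at the reactant end of the path, by 1.0 kcal/mol, which counts as about the same. And the change of functional and basis set? Going from B3LYP-D3(BJ)/def2-SVP to ωB97M-V/def2-TZVP//B3LYP-D3(BJ)/def2-SVP, in electronic energy in the gas phase, raises the barrier, counted from the minimum at the reactant end of the path, by 8.7 kcal/mol.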